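Start with what you can read off the two drawings. One partner is `CC/[CH:6]=[N+:2](/C)[O-:4]`. Its C6 carries an ethyl group and one hydrogen, and it is joined by a double bond to N2. That nitrogen carries a methyl group and the formal positive charge, and its neighbour O4 carries the formal negative charge. The other partner is `C[C:1](C(F)(F)F)=[CH2:7]`. Here C7 is a methylene end, and C1, at the other end of the double bond, carries a methyl group and a trifluoromethyl group. You can see that the trifluoromethyl group sits right on one of the reacting carbons, and the ethyl group sits right on another. Now write the step out in full, with the labels kept: `CC/[CH:6]=[N+:2](/C)[O-:4].C[C:1](C(F)(F)F)=[CH2:7]>>CC[C@@H:6]1[N:2](C)[O:4][C@@:1](C)(C(F)(F)F)[CH2:7]1`. The step drawn here, read from left to right, is a 1,3-dipolar cycloaddition of a nitrone to an alkene.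

Go through the drawing bond by bond with me. Two bonds form: the new bond C6-C7 and the new bond O4-C1. C6-N2 drops to a single bond. C7-C1 drops to a single bond. N2-O4 is drawn single on both sides. Trace the atoms C6, N2, O4, C1, C7 round the drawn product and you come back to where you began: a ring of five atoms, with no formal charge left on N2 or O4. The ethyl group stays on C6, and C1 keeps both its groups. The transition state in this calculation has the exo shape. Endo and exo go by the alkene's methyl group here, and not by its trifluoromethyl group.

You need two conventions in hand from here on. What follows is electronic energy at B3LYP-D3(BJ)/def2-SVP in the gas phase, with each barrier counted from the complex of the two partners, wherever nothing else is named. Bond orders are Wiberg bond orders in the IAO basis. Keep your eye on C6-C7 and O4-C1 as you walk the path. 4% of the way along the stretch of the path in which the bonds change, the electronic energy at B3LYP-D3(BJ)/def2-SVP in the gas phase lies 5.3 kcal/mol above the complex of the two partners; C6-C7 measures 2.71 Å (bond order 0.07), O4-C1 measures 2.56 Å (0.06).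

Stay with those two bonds: where does the transition state lie? The transition state is reached at 48% of the stretch of the path in which the bonds change. How far have the bond changes come by then? Judged by how far the bond changes have come at the transition state, 37% on average (under 40% early, over 60% late), the transition state is early; the per cent of the stretch says where it lies on the way, which is another measure. Along the path the bonds change in one stage. How high is the transition state? The calculation gives a 13.8 kcal/mol barrier at B3LYP-D3(BJ)/def2-SVP in the gas phase, in electronic energy, above the complex of the two partners. Beside it stands a 17.6 kcal/mol barrier at ωB97M-V/def2-TZVP//B3LYP-D3(BJ)/def2-SVP in the gas phase, in electronic energy, above the complex of the two partners.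

What do C6-C7 and O4-C1 look like on the other side of the transition state? 97% of the way along the stretch of the path in which the bonds change, the electronic energy at B3LYP-D3(BJ)/def2-SVP in the gas phase lies 13.2 kcal/mol below the complex of the two partners; C6-C7 measures 1.59 Å (bond order 0.95), O4-C1 measures 1.60 Å (0.83). Note that the point at 97% of that stretch is not the path's end: its energy stands 10.1 kcal/mol above the minimum at the product end of the path. The step as a whole has a reaction energy of -23.3 kcal/mol at B3LYP-D3(BJ)/def2-SVP in the gas phase, in electronic energy, between the minima at the two ends of the path.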